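The azide `CC(C)(C)[N:7]=[N+:6]=[N-:4]` carries a tert-butyl group on N7, which is bonded to the central nitrogen N6, while the terminal nitrogen N4 bears no substituent. The alkene `C/[CH:8]=[CH:5]/[N+](=O)[O-]` carries a nitro group on C5 and a methyl group on C8. The two molecules combine as drawn: `CC(C)(C)[N:7]=[N+:6]=[N-:4].C/[CH:8]=[CH:5]/[N+](=O)[O-]>>CC(C)(C)[N:7]1[N:6]=[N:4][C@@H:8](C)[C@@H:5]1[N+](=O)[O-]`. As drawn, from left to right, this step is a 1,3-dipolar cycloaddition of an azide to an alkene. Two bonds form, N7-C5 and N4-C8, and a ring closes. C5-C8 drops to a single bond, and N7-N6 drops to a single bond.

From the structures one would expect the azide to act as the electron-rich partner and the nitroalkene as the electron-poor one. The forecaster reasoned that the nitro group should make C8 the electrophilic site for attack by N4. It expected this activation to bring the barrier down from that of an unactivated alkene. The tert-butyl group and the methyl group should win a little of that back, in the forecaster's view. The forecaster expected an exothermic step, with two pi bonds turned into two new sigma bonds. It thought the new ring and the lost conjugation between alkene and nitro group should reduce that gain.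

What follows is electronic energy at ωB97M-V/def2-TZVP on geometries from B3LYP-D3(BJ)/def2-SVP in the gas phase, with each barrier counted from the separated molecules, wherever nothing else is named. The calculation gives an 18.4 kcal/mol barrier in electronic energy above the separated molecules at ωB97M-V/def2-TZVP//B3LYP-D3(BJ)/def2-SVP in the gas phase. The blind forecast of 18.0 kcal/mol for the barrier in electronic energy above the separated molecules at ωB97M-V/def2-TZVP//B3LYP-D3(BJ)/def2-SVP in the gas phase came out 0.4 kcal/mol too low, which counts as a hit. The first correction leads to a 19.9 kcal/mol barrier in electronic energy with zero-point energy above the separated molecules at ωB97M-V/def2-TZVP//B3LYP-D3(BJ)/def2-SVP in the gas phase. Enthalpy comes next, with a 19.2 kcal/mol barrier in enthalpy above the separated molecules at ωB97M-V/def2-TZVP//B3LYP-D3(BJ)/def2-SVP in the gas phase. The free energy stands apart from these, with a 33.5 kcal/mol barrier in free energy (harmonic, 1 atm) above the separated molecules at ωB97M-V/def2-TZVP//B3LYP-D3(BJ)/def2-SVP in the gas phase. The treatment of low modes after Grimme gives each vibration an entropy between that of a harmonic oscillator and that of a free rotor, the softer the vibration the closer to the rotor, while zero-point energy and enthalpy stay harmonic. That treatment yields a 33.9 kcal/mol barrier in free energy (low modes after Grimme, 1 atm) above the separated molecules at ωB97M-V/def2-TZVP//B3LYP-D3(BJ)/def2-SVP in the gas phase. The other standard state gives a 31.6 kcal/mol barrier in free energy (harmonic, 1 M) above the separated molecules at ωB97M-V/def2-TZVP//B3LYP-D3(BJ)/def2-SVP in the gas phase and a 32.0 kcal/mol barrier in free energy (low modes after Grimme, 1 M) above the separated molecules at ωB97M-V/def2-TZVP//B3LYP-D3(BJ)/def2-SVP in the gas phase.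

The count can also begin at the complex that the two molecules form. The same saddle point then carries a 24.9 kcal/mol barrier in electronic energy above the complex of the two partners at ωB97M-V/def2-TZVP//B3LYP-D3(BJ)/def2-SVP in the gas phase. With low modes treated as above, it carries a 27.5 kcal/mol barrier in free energy (low modes after Grimme, 1 atm) above the complex of the two partners at ωB97M-V/def2-TZVP//B3LYP-D3(BJ)/def2-SVP in the gas phase.

What remains is where the step leads. The path ends with a reaction energy of -24.1 kcal/mol in electronic energy between the minima at the two ends of the path at ωB97M-V/def2-TZVP//B3LYP-D3(BJ)/def2-SVP in the gas phase. The geometry method gives a reaction energy of -18.0 kcal/mol in electronic energy between the minima at the two ends of the path at B3LYP-D3(BJ)/def2-SVP in the gas phase. The calculation also yields a reaction energy of -30.6 kcal/mol in electronic energy between the separate, relaxed molecules of the two sides at ωB97M-V/def2-TZVP//B3LYP-D3(BJ)/def2-SVP in the gas phase. The blind forecast of -24.0 kcal/mol for the reaction energy in electronic energy between the separate, relaxed molecules of the two sides at ωB97M-V/def2-TZVP//B3LYP-D3(BJ)/def2-SVP in the gas phase came out 6.6 kcal/mol too high.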